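`CC[N+:8](=[CH2:5])[O-:7].C/[N:4]=[CH:3]/CC(F)F`

Two bonds have to be made, C5-C3 and O7-N4, in the step `CC[N+:8](=[CH2:5])[O-:7].C/[N:4]=[CH:3]/CC(F)F>>CC[N:8]1[CH2:5][C@H:3](CC(F)F)[N:4](C)[O:7]1`. C5-N8 and C3-N4 each drop to a single bond, and no bond is drawn as breaking. The product holds a ring of five atoms, N8, C5, C3, N4 and O7. The formal charges on N8 and O7 are gone in that ring, which carries an ethyl group on N8, a methyl group on N4 and a difluoroethyl group on C3. As drawn, from left to right, this step is a 1,3-dipolar cycloaddition of a nitrone to an imine. This way round is computed here as a rival to the other one; whether partners of these two kinds take it in an experiment is not said here. The transition state treated in this paragraph is the exo one.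

How high is the climb to that transition state? In which kind of energy is the height quoted, and from which starting point? Where does the step lead? One saddle point can carry several correct numbers, and each of them needs its convention. Barriers are counted from the separated molecules; unless something else is named they are given in electronic energy, in the gas phase, at ωB97M-V/def2-TZVP//B3LYP-D3(BJ)/def2-SVP. On that convention the step has a 21.2 kcal/mol barrier in electronic energy above the separated molecules at ωB97M-V/def2-TZVP//B3LYP-D3(BJ)/def2-SVP in the gas phase.

The kind of energy is the first thing to vary. The vibrations at their zero point enter at once, and the step then shows a 22.8 kcal/mol barrier in electronic energy with zero-point energy above the separated molecules at ωB97M-V/def2-TZVP//B3LYP-D3(BJ)/def2-SVP in the gas phase. Thermal terms come next, with a 22.1 kcal/mol barrier in enthalpy above the separated molecules at ωB97M-V/def2-TZVP//B3LYP-D3(BJ)/def2-SVP in the gas phase. The free energy of activation is the difference in free energy between the transition state and its starting point at a stated temperature and standard state, the quantity that enters a rate through transition-state theory. For this saddle point the calculation arrives at a 35.9 kcal/mol barrier in free energy (harmonic, 1 atm) above the separated molecules at ωB97M-V/def2-TZVP//B3LYP-D3(BJ)/def2-SVP in the gas phase. A second treatment of the vibrations gives a 36.4 kcal/mol barrier in free energy (low modes after Grimme, 1 atm) above the separated molecules at ωB97M-V/def2-TZVP//B3LYP-D3(BJ)/def2-SVP in the gas phase. A change of standard state brings a 34.0 kcal/mol barrier in free energy (harmonic, 1 M) above the separated molecules at ωB97M-V/def2-TZVP//B3LYP-D3(BJ)/def2-SVP in the gas phase. The same change, applied to the second treatment, brings a 34.5 kcal/mol barrier in free energy (low modes after Grimme, 1 M) above the separated molecules at ωB97M-V/def2-TZVP//B3LYP-D3(BJ)/def2-SVP in the gas phase.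

From where is the barrier counted? Up to this point the zero has been the two molecules at infinite separation. The other zero is the complex that they form, the minimum at the reactant end of the path. Taken from that minimum, the saddle point stands as a 26.6 kcal/mol barrier in electronic energy above the complex of the two partners at ωB97M-V/def2-TZVP//B3LYP-D3(BJ)/def2-SVP in the gas phase. The free-energy count from the same minimum, in the second treatment and the changed standard state, comes out as a 29.4 kcal/mol barrier in free energy (low modes after Grimme, 1 M) above the complex of the two partners at ωB97M-V/def2-TZVP//B3LYP-D3(BJ)/def2-SVP in the gas phase.

The path ends at the ring. The step has a reaction energy in electronic energy between the minima at the two ends of the path at ωB97M-V/def2-TZVP//B3LYP-D3(BJ)/def2-SVP in the gas phase that comes to 4.3 kcal/mol. The calculation also holds a reaction energy in electronic energy between the minima at the two ends of the path at B3LYP-D3(BJ)/def2-SVP in the gas phase that comes to 9.2 kcal/mol.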